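On seeing `[CH2:3]=[CH:9]/[CH:7]=[CH:5]/COC/[CH:2]=[CH:1]/OC(C)=O` next to `CC(=O)O[C@H:1]1[CH2:3][CH:9]=[CH:7][C@@H:5]2COC[C@@H:2]21`, the forecaster thought of an intramolecular cycloaddition. The four carbons C5, C7, C9 and C3 make up a butadiene unit. C1 and C2 make up the double bond of an enol acetate, with the acetate oxygen on C1. A chain of carbon, oxygen and carbon joins C2 to C5. Two bonds form, C3-C1 and C5-C2. In the drawn product a six-membered carbocycle shares an edge with a five-membered ring that contains the ether oxygen.

The forecaster reasoned that the chain would keep C2 close to C5. It therefore expected C5-C2 to be the shorter of the two contacts at the saddle point. The forecaster mistakenly argued that the acetate oxygen would push electron density toward C1, so that C1 should be the less electrophilic end of the alkene; in an enol acetate the oxygen pushes density toward the far carbon, here C2, which leaves C1 the more electrophilic end. It judged the free terminus C3 to be nearly unpolarised, and it expected C3-C1 to be the longer contact. For the barrier, the forecaster assumed that neither the diene nor the alkene would bring much electronic help. The only gain it pictured was the one that should come from tying the two partners into one molecule. The forecaster thought the cis arrangement with a short ether chain would cost something, and it expected the oxygen to keep the chain flexible. On the position of the saddle point, the forecaster pictured six electrons spread over the reacting ring, and it guessed a central transition state.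

The located saddle point has the cis shape, and its vibrational analysis shows a single imaginary frequency of 507i cm-1. Within that mode, C3-C1 makes up 58% of the stretching of the two forming bonds in the imaginary mode, while C5-C2 makes up 42% of the stretching of the two forming bonds in the imaginary mode. The contact between the free diene end and the acetate-bearing carbon comes out as a C3-C1 distance of 2.26 Å at the transition state. For this contact, the forecast of 2.35 Å for C3-C1 is 0.09 Å longer than the calculated value and counts as a hit. The optimised product end of the path has a C3-C1 distance of 1.52 Å at the product end of the path. The contact that closes the ether ring is found as a C5-C2 distance of 2.23 Å at the transition state. The forecast of 2.18 Å for C5-C2 is 0.05 Å shorter than the calculated value and counts as a hit. This bond ends as a C5-C2 distance of 1.55 Å at the product end of the path.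

The energies need a convention: barriers are counted from the minimum at the reactant end of the path; unless something else is named they are given in electronic energy with zero-point energy, in the gas phase, at ωB97M-V/def2-TZVP//B3LYP-D3(BJ)/def2-SVP. The climb from the open chain to the saddle point amounts to a barrier of 26.3 kcal/mol in electronic energy with zero-point energy above the minimum at the reactant end of the path at ωB97M-V/def2-TZVP//B3LYP-D3(BJ)/def2-SVP in the gas phase. As to the height, the blind forecast of 24.5 kcal/mol for the barrier in electronic energy with zero-point energy above the minimum at the reactant end of the path at ωB97M-V/def2-TZVP//B3LYP-D3(BJ)/def2-SVP in the gas phase lies 1.8 kcal/mol under the calculated value and counts as a hit. Ring closure is accompanied by a reaction energy of -41.0 kcal/mol in electronic energy with zero-point energy between the minima at the two ends of the path at ωB97M-V/def2-TZVP//B3LYP-D3(BJ)/def2-SVP in the gas phase.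

What remains is how far the bonding has moved at the saddle point, and here charges are IAO charges and bond orders are Wiberg bond orders in the IAO basis, at B3LYP-D3(BJ)/def2-SVP. For the two new bonds, the bond order of C3-C1 at the transition state, 0.35, and that of C5-C2, 0.35, are about the same. Along the diene, the analysis has C3-C9 with a bond order of 1.52 at the transition state, C9-C7 with a bond order of 1.38 and C7-C5 with a bond order of 1.47. The alkene appears as C1-C2 with a bond order of 1.47. Followed over the whole path, along the path the bonds change in one stage, and along the path C5-C2 and C3-C1 change together. Expressed as progress, the two forming bonds have made 35% of their change in bond order on average at the transition state. Concerning the place of the saddle point on the path, the blind forecast that the transition state would be central does not hold: this is an early transition state.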